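How high is the barrier of this step, and which of its numbers should I quote?

Look at the drawing first: `CCC(=O)[N-:4][N+:9](C)=[CH2:8].c1csc([C:3]#[CH:1])c1>>CCC(=O)[N:4]1[N:9](C)[CH2:8][C:3](c2cccs2)=[CH:1]1`. N4 carries the propanoyl group and a negative charge. N9, right next to it, carries a methyl group, a positive charge and the methylene end C8. On the other partner, C3 bears the thiophene ring and C1 is the terminal carbon. Two bonds form, C8-C3 and N4-C1. C8-N9 drops to a single bond, and C3-C1 drops to a double bond. The product holds a five-membered ring.

The step drawn here, read from left to right, is a 1,3-dipolar cycloaddition of an azomethine imine to an alkyne.

The forecaster reasoned that the thiophene ring on C3 would lower the barrier relative to an unsubstituted alkyne. It thought that the acyl group on N4 would temper the reactivity of the dipole. For the energy of the whole step, the forecaster argued that two pi bonds would be traded for two strong single bonds. Loss of the charge separation should release further energy, and the acyl stabilization of the reactant would hold some of it back. A clearly downhill step was therefore expected.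

One saddle point carries several correct numbers, and we will walk through them. Barriers are counted from the separated molecules; unless something else is named they are given in electronic energy, in the gas phase, at ωB97M-V/def2-TZVP//B3LYP-D3(BJ)/def2-SVP.

For the bare electronic energy, the calculation finds a barrier of 13.0 kcal/mol in electronic energy above the separated molecules at ωB97M-V/def2-TZVP//B3LYP-D3(BJ)/def2-SVP in the gas phase. The blind forecast of 16.0 kcal/mol for the barrier in electronic energy above the separated molecules at ωB97M-V/def2-TZVP//B3LYP-D3(BJ)/def2-SVP in the gas phase lies 3.0 kcal/mol over the calculated value.

Zero-point energy is the vibrational energy that a molecule keeps even at absolute zero. The next rung is a barrier of 14.0 kcal/mol in electronic energy with zero-point energy above the separated molecules at ωB97M-V/def2-TZVP//B3LYP-D3(BJ)/def2-SVP in the gas phase. Enthalpy brings a barrier of 13.8 kcal/mol in enthalpy above the separated molecules at ωB97M-V/def2-TZVP//B3LYP-D3(BJ)/def2-SVP in the gas phase. Free energy comes next, where the harmonic treatment gives a barrier of 26.0 kcal/mol in free energy (harmonic, 1 atm) above the separated molecules at ωB97M-V/def2-TZVP//B3LYP-D3(BJ)/def2-SVP in the gas phase. Treating the low modes after Grimme gives a barrier of 27.5 kcal/mol in free energy (low modes after Grimme, 1 atm) above the separated molecules at ωB97M-V/def2-TZVP//B3LYP-D3(BJ)/def2-SVP in the gas phase. The standard state is the last choice, and with it come a barrier of 24.1 kcal/mol in free energy (harmonic, 1 M) above the separated molecules at ωB97M-V/def2-TZVP//B3LYP-D3(BJ)/def2-SVP in the gas phase and a barrier of 25.6 kcal/mol in free energy (low modes after Grimme, 1 M) above the separated molecules at ωB97M-V/def2-TZVP//B3LYP-D3(BJ)/def2-SVP in the gas phase.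

So far every count began at the separated molecules. The two partners also form a complex, and that complex is a starting point of its own. From there the electronic energy shows a barrier of 14.3 kcal/mol in electronic energy above the complex of the two partners at ωB97M-V/def2-TZVP//B3LYP-D3(BJ)/def2-SVP in the gas phase. The same zero, with the low modes after Grimme, gives a barrier of 16.6 kcal/mol in free energy (low modes after Grimme, 1 atm) above the complex of the two partners at ωB97M-V/def2-TZVP//B3LYP-D3(BJ)/def2-SVP in the gas phase.

The geometry level has its own count of this gap. Counted from the complex of the two partners the barrier in electronic energy at B3LYP-D3(BJ)/def2-SVP in the gas phase is 3.0 kcal/mol higher than counted from the separated molecules. The depth of the complex is no sharp number here: in a double-zeta basis close partners borrow each other's basis functions, and that lowers both the complex and the transition state by a few kcal/mol against the separated molecules.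

Where does the step lead? The step has a reaction energy in electronic energy between the minima at the two ends of the path at ωB97M-V/def2-TZVP//B3LYP-D3(BJ)/def2-SVP in the gas phase that comes to -59.5 kcal/mol. The path also shows a reaction energy in electronic energy between the minima at the two ends of the path at B3LYP-D3(BJ)/def2-SVP in the gas phase that comes to -59.4 kcal/mol. The calculation adds a reaction energy in electronic energy between the separate, relaxed molecules of the two sides at ωB97M-V/def2-TZVP//B3LYP-D3(BJ)/def2-SVP in the gas phase that comes to -64.2 kcal/mol. The blind forecast of -45.0 kcal/mol for the reaction energy in electronic energy between the separate, relaxed molecules of the two sides at ωB97M-V/def2-TZVP//B3LYP-D3(BJ)/def2-SVP in the gas phase lies 19.2 kcal/mol over the calculated value.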